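Student: If a paper quotes one barrier for this cycloaddition, how far does that number depend on the level named beside it?

Tutor: Let us begin with the molecules themselves. The first reactant is `COC(=O)[CH:9]=[N+:5]=[N-:7]`. Its carbon C9 carries one hydrogen and the methyl ester group, and it is joined to N5, which bears the formal positive charge; N5 in turn is joined to the terminal N7, which bears the formal negative charge. The second reactant is `C1[CH:4]=[CH:6]1`, a ring of three carbons in which C4 and C6 share the double bond and are both tied to the one methylene carbon. Each of them carries a single hydrogen and nothing else.

Now look at the product, `COC(=O)[C@@H:9]1[N:5]=[N:7][C@H:6]2C[C@@H:4]12`. C9 is bonded to C4, and N7 is bonded to C6. Two bonds form: C9-C4 is a new bond, and N7-C6 is a new bond. C4-C6 drops to a single bond, and C9-N5 drops to a single bond as well. The small carbon ring stays intact and ends up sharing the C4-C6 edge with the new ring that holds the two nitrogens. At the saddle point the reacting atoms form a ring of five atoms, and the ester carbonyl group is s-trans to the reacting C9-N5 bond.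

That much the drawings tell us. What they leave open is this: how high is the saddle point above the two separate molecules, and how does the answer look when other levels are applied to the same optimised structures? Before any energy, the convention: the level is B3LYP-D3(BJ)/def2-SVP in the gas phase and the energies are given in electronic energy, unless something else is named; a barrier is counted from the separated molecules.

For the geometry's own level the calculation finds a barrier of 8.8 kcal/mol in electronic energy above the separated molecules at B3LYP-D3(BJ)/def2-SVP in the gas phase. The product side comes out with a -52.6 kcal/mol reaction energy in electronic energy between the separate, relaxed molecules of the two sides at B3LYP-D3(BJ)/def2-SVP in the gas phase.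

Take next the same level stripped of its dispersion term. Here we get a barrier of 15.2 kcal/mol in electronic energy above the separated molecules at B3LYP/def2-SVP//B3LYP-D3(BJ)/def2-SVP in the gas phase. On that term itself, at B3LYP-D3(BJ)/def2-SVP, in electronic energy, the D3(BJ) dispersion term lowers the barrier, counted from the separated molecules, by 6.3 kcal/mol. The accompanying result for the whole step is a -47.0 kcal/mol reaction energy in electronic energy between the separate, relaxed molecules of the two sides at B3LYP/def2-SVP//B3LYP-D3(BJ)/def2-SVP in the gas phase.

Then come the two single-point levels with the other basis set. One of them yields a barrier of 14.5 kcal/mol in electronic energy above the separated molecules at ωB97X-D/def2-TZVP//B3LYP-D3(BJ)/def2-SVP in the gas phase. As for the shift, set against B3LYP-D3(BJ)/def2-SVP, ωB97X-D/def2-TZVP//B3LYP-D3(BJ)/def2-SVP raises the barrier, counted from the separated molecules, by 5.6 kcal/mol, both in electronic energy in the gas phase. For the step as a whole it returns a -55.9 kcal/mol reaction energy in electronic energy between the separate, relaxed molecules of the two sides at ωB97X-D/def2-TZVP//B3LYP-D3(BJ)/def2-SVP in the gas phase.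

The remaining level assigns the step a -58.4 kcal/mol reaction energy in electronic energy between the separate, relaxed molecules of the two sides at ωB97M-V/def2-TZVP//B3LYP-D3(BJ)/def2-SVP in the gas phase. Its saddle point stands at a barrier of 12.4 kcal/mol in electronic energy above the separated molecules at ωB97M-V/def2-TZVP//B3LYP-D3(BJ)/def2-SVP in the gas phase. And for its shift, set against B3LYP-D3(BJ)/def2-SVP, ωB97M-V/def2-TZVP//B3LYP-D3(BJ)/def2-SVP raises the barrier, counted from the separated molecules, by 3.6 kcal/mol, both in electronic energy in the gas phase.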